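`C=[C:9]=[CH:3][C:4](N)(C(N)=O)[CH3:6]`

The bonds that change sit in a ring of four atoms: C6, C9, C3 and C4. The reaction is `C=[C:9]=[CH:3][C:4](N)(C(N)=O)[CH3:6]>>C=[C:9](/[CH:3]=[C:4](/N)C(N)=O)[CH3:6]`. In the reactant `C=[C:9]=[CH:3][C:4]([CH3:6])(N)C(N)=O`, C4 is a quaternary carbon. It bears the methyl carbon C6, an amino group, a primary amide group and C3. C3 is one terminus of an allene whose middle carbon is C9, and beyond C9 there is a terminal methylene group. In the product `C=[C:9]([CH3:6])/[CH:3]=[C:4](/N)C(N)=O` the methyl group stands on C9.

Reading the two drawings side by side: C6-C4 breaks and C6-C9 forms. C4-C3 rises to a double bond. C9-C3 drops to a single bond. The outer double bond of the allene is drawn the same on both sides. What comes out is a diene, with the amino and amide groups on one terminal carbon, C4.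

Questions to keep in mind. How far is the methyl carbon from each of its two partners at the saddle point? Which of the two bonds to C6 has changed by the greater share? Does C6 carry charge while it is held between C4 and C9?

Geometry to begin with: the calculation gives 2.22 Å for C6-C9 and 2.42 Å for C6-C4 at the transition state. For the electronic side a convention is needed: bond orders are Wiberg bond orders in the IAO basis and charges are IAO charges, at B3LYP-D3(BJ)/def2-SVP on the data set's geometries. The calculation gives a C6-C9 bond order of 0.44 at the transition state and a C6-C4 bond order of 0.29. In shares of the change, C6-C9 has made 43% of its change in bond order, and C6-C4 has made 71% of its change in bond order. Comparing the two bonds to the methyl carbon: at the transition state, C6-C9 is less advanced than C6-C4. The skeleton bonds of the ring show a C4-C3 bond order of 1.18 at the transition state and a C9-C3 bond order of 1.64. Averaged, the two forming and breaking bonds have made 57% of their change in bond order on average, and the saddle point is central. The calculation also gives a synchronicity of 0.75 at the transition state.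

On the charge question, the calculation puts -0.51 e on C6 at the transition state, 0.14 e on C4 and 0.05 e on C9.

Now the energies. Convention for these notes: barriers are counted from the reactant as the data set optimised it on its own; unless something else is named they are given in electronic energy, in the gas phase, at B3LYP-D3/TZVP. The energies are the RGD1 data set's own, at B3LYP-D3/TZVP; the set assigned the saddle point to this reaction with a trained classifier and reports no path followed from it at a DFT level; bond orders and charges are ours, at B3LYP-D3(BJ)/def2-SVP on the data set's geometries. How high is the climb for a methyl group held between two carbons in a four-membered ring? The calculation gives a barrier of 70.4 kcal/mol in electronic energy at B3LYP-D3/TZVP in the gas phase (above the reactant as the data set optimised it on its own). How do allene and diene compare? The calculation gives a reaction energy in electronic energy at B3LYP-D3/TZVP in the gas phase (between the molecules of the two sides, each as the data set optimised it on its own) that comes to -14.9 kcal/mol. For the way back the calculation gives a reverse barrier in electronic energy at B3LYP-D3/TZVP in the gas phase (above the product as the data set optimised it on its own) that comes to 85.3 kcal/mol.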